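`C/[N+:1]([CH2-:6])=[CH:2]\C#N.FC(F)(F)C(F)(F)[CH:4]=[CH2:8]>>C[N:1]1[CH2:6][C@@H:4](C(F)(F)C(F)(F)F)[CH2:8][C@@H:2]1C#N`

`C/[N+:1]([CH2-:6])=[CH:2]\C#N.C[CH:4]=[CH2:8]>>C[N:1]1[CH2:6][C@@H:4](C)[CH2:8][C@@H:2]1C#N`

The two reactions shown share their class: either one, taken from left to right as drawn, is a 1,3-dipolar cycloaddition of an azomethine ylide to an alkene.

One group on C4 is the whole change between the two structures: the pentafluoroethyl member carries a pentafluoroethyl group there, and the methyl member carries a methyl group. The left-hand side of each reaction holds two molecules. One is the azomethine ylide, identical in both members. Its N1 has a formal plus charge and bears a methyl group, a negatively charged methylene end at C6 and a double bond to C2, and C2 bears the cyano group. The other molecule is the alkene, with C4 doubly bonded to the methylene end C8.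

The right-hand side of each reaction holds one molecule, a five-membered ring with one nitrogen and no formal charges. Its ring runs N1, C6, C4, C8, C2 and back to N1. Two bonds form, C2-C8 and C6-C4, and neither is present on the left-hand side. C8-C4 drops to a single bond. The carbon-nitrogen double bond at C2 is gone, and a single bond stands in its place.

The changed group stands directly on an atom whose bonds change, on both sides of the reaction. On the left-hand side, its carbon neighbour is C4 of the alkene double bond. On the right-hand side, that neighbour is the ring carbon C4, which holds the new bond C6-C4 and is joined to C8.

A reaction energy is, for both members, the difference between the separate, relaxed molecules of the two sides, left-hand side subtracted from right-hand side; neither the kind of energy nor the medium changes: each number is an electronic reaction energy in the gas phase; the same structures, those optimised at B3LYP-D3(BJ)/def2-SVP, are used at both levels; lower means more negative or less positive, and a lower member is named only where the two differ by more than 1.0 kcal/mol.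

For the reaction energy at B3LYP-D3(BJ)/def2-SVP the calculation returns -60.4 kcal/mol for the pentafluoroethyl member and -56.7 kcal/mol for the methyl member; the difference comes to 3.7 kcal/mol, and the lower value belongs to the pentafluoroethyl member.

The pentafluoroethyl member has a reaction energy of -52.6 kcal/mol at B3LYP-D3(BJ)/def2-TZVP, the methyl member one of -50.7 kcal/mol; the two differ by 1.9 kcal/mol, with the pentafluoroethyl member the lower.

Run the methyl member's reaction forwards and the pentafluoroethyl member's backwards, on paper: the energy of that exchange is the methyl member's reaction energy less the pentafluoroethyl member's.

The step from B3LYP-D3(BJ)/def2-SVP to B3LYP-D3(BJ)/def2-TZVP changes the reaction energy of the pentafluoroethyl member by +7.8 kcal/mol and that of the methyl member by +6.0 kcal/mol: the difference goes from +3.7 kcal/mol to +1.9 kcal/mol, a change of 1.8 kcal/mol.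

For 603 counted pairs from 487 reactions of the class, by size, reaction energies shift by 6.9 kcal/mol in the median and differences change by 0.5 kcal/mol; eight in ten differences change by no more than 1.1 kcal/mol; for the 488 pairs that can be ranked at B3LYP-D3(BJ)/def2-SVP, the ranking at B3LYP-D3(BJ)/def2-TZVP is the same in 441, reversed in none and too close to call in 47; this pair was itself counted for the class.

If a further pair from the class is to be judged, the difference at B3LYP-D3(BJ)/def2-TZVP can be put equal to the one at B3LYP-D3(BJ)/def2-SVP, a rule that is off by 1.1 kcal/mol or less eight times out of ten; of the 488 ranked pairs the ranking survives in 441; one reaction energy alone shifts by 6.9 kcal/mol in the median, at least double the 0.5 kcal/mol of a difference; whether either level is right in itself, these counts do not say.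

This pair: a change of 1.8 kcal/mol in the difference, outside the 1.1 kcal/mol that covers eight pairs in ten; the pentafluoroethyl member stays the lower member, at B3LYP-D3(BJ)/def2-SVP and at B3LYP-D3(BJ)/def2-TZVP.

How often such an estimate holds was counted on some computed cases of the class; for further cases it may hold less often.

With the geometries unchanged, a better level, ωB97M-V/def2-TZVP, gives reaction energies of -67.0 kcal/mol for the pentafluoroethyl member and -64.1 kcal/mol for the methyl member.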